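Both reactants carry a methyl group at one end of an alkyne and a carbonyl group at the other. The pair consists of `C#C[C:5](=[O:9])[C:8]#[C:2][CH3:6]`, the ethynyl member, and `[CH3:6][C:2]#[C:8][CH:5]=[O:9]`, the hydrogen member. In both, H6 leaves the methyl carbon C6 and arrives at the carbonyl oxygen O9: C6-H6 breaks and O9-H6 forms. The reacting atoms H6, C6, C2, C8, C5 and O9 make up a ring of six atoms at the transition state. Along the chain, C6-C2 rises to a double bond, C2-C8 drops from a triple to a double bond, C8-C5 rises to a double bond, and C5-O9 drops to a single bond.

The one position that varies is the group on C5, an ethynyl group in one reactant and a hydrogen atom in the other. C5 is the carbonyl carbon. It is directly bonded to O9, the atom that receives H6, and it lies three bonds along the chain from C6, the atom that gives H6 up.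

What does the exchange at C5 do to the height of the barrier? How far have the two bonds to H6 come at each transition state, and where does the step end?

For the energies, what follows is electronic energy at ωB97M-V/def2-TZVP on geometries from B3LYP-D3(BJ)/def2-SVP in the gas phase wherever nothing else is named, with each barrier counted from the minimum at the reactant end of the path. According to the calculation, the barrier in electronic energy above the minimum at the reactant end of the path at ωB97M-V/def2-TZVP//B3LYP-D3(BJ)/def2-SVP in the gas phase for the hydrogen member, 61.7 kcal/mol, and that for the ethynyl member, 61.0 kcal/mol, are about the same. Set one against the other, the barrier in electronic energy above the minimum at the reactant end of the path at ωB97M-V/def2-TZVP//B3LYP-D3(BJ)/def2-SVP in the gas phase of the ethynyl member and that of the hydrogen member lie 0.7 kcal/mol apart, which counts as about the same.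

The group stands next to O9. O9-H6 is the bond to ask about at the outset, and C6-H6 comes next. For this purpose, bond orders are Wiberg bond orders in the IAO basis, at B3LYP-D3(BJ)/def2-SVP. According to the calculation, the two members are about the same in the mean share of their change in bond order that the two forming and breaking bonds have made, the share of its change in bond order that O9-H6 has made, the share of its change in bond order that C6-H6 has made and the synchronicity, all at the transition state. As for the place of the saddle point along the path, the transition state is central in both members.

The end of the step remains to be compared, and there the calculation finds that the reaction energy in electronic energy between the minima at the two ends of the path at ωB97M-V/def2-TZVP//B3LYP-D3(BJ)/def2-SVP in the gas phase for the hydrogen member, 16.7 kcal/mol, and that for the ethynyl member, 16.9 kcal/mol, are about the same.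

The geometries come with barriers of their own. For one reactant the calculation gives a barrier of 58.4 kcal/mol in electronic energy above the minimum at the reactant end of the path at B3LYP-D3(BJ)/def2-SVP in the gas phase for the ethynyl member. For the other it gives a barrier of 59.8 kcal/mol in electronic energy above the minimum at the reactant end of the path at B3LYP-D3(BJ)/def2-SVP in the gas phase for the hydrogen member.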